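`C/[CH:6]=[CH:2]/[CH:1]=[CH2:8].C=CC(=O)[CH:3]=[CH2:9]`

Six carbon atoms make up the ring of reacting atoms at the saddle point: C8, C1, C2 and C6 from the diene `C=C/C=C/C`, C3 and C9 from one vinyl group of the dienone `C=CC(=O)C=C`. The labelled reaction is `C/[CH:6]=[CH:2]/[CH:1]=[CH2:8].C=CC(=O)[CH:3]=[CH2:9]>>C=CC(=O)[C@@H:3]1[CH2:8][CH:1]=[CH:2][C@@H:6](C)[CH2:9]1`.

Which bonds change? C8-C3 forms and C6-C9 forms, and these two new bonds join the partners into the cyclohexene `C=CC(=O)[C@@H:3]1[CH2:8][CH:1]=[CH:2][C@@H:6](C)[CH2:9]1`. C8-C1 drops to a single bond, C2-C6 drops to a single bond and C3-C9 drops to a single bond, while C1-C2 rises to a double bond. The methyl group stays on C6, and the remaining enone fragment stays on C3. The transition state is exo, with the enone s-cis.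

Where do the geometries come from? The saddle point and the minima on both sides were optimised at B3LYP-D3(BJ)/def2-SVP in the gas phase. Every other level is a single point on those structures.

What convention do the energies share? It is this: unless something else is named, an energy here is an electronic energy at B3LYP-D3(BJ)/def2-SVP in the gas phase, and a barrier is counted from the separated molecules.

How high is the barrier at the level of the geometries? The calculation finds a barrier of 9.4 kcal/mol in electronic energy above the separated molecules at B3LYP-D3(BJ)/def2-SVP in the gas phase.

What remains when the dispersion term is left out? The single points yield a barrier of 19.4 kcal/mol in electronic energy above the separated molecules at B3LYP/def2-SVP//B3LYP-D3(BJ)/def2-SVP in the gas phase.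

And with the next level, dispersion term included? Here the step has a barrier of 7.4 kcal/mol in electronic energy above the separated molecules at PBE0-D3(BJ)/def2-SVP//B3LYP-D3(BJ)/def2-SVP in the gas phase.

What comes of the last level, which also has another basis set? The result is a barrier of 15.0 kcal/mol in electronic energy above the separated molecules at ωB97X-D/6-311+G(d,p)//B3LYP-D3(BJ)/def2-SVP in the gas phase.

How does the product stand against the two separate reactants? At the geometry's own level there is a reaction energy in electronic energy between the separate, relaxed molecules of the two sides at B3LYP-D3(BJ)/def2-SVP in the gas phase that comes to -43.1 kcal/mol. The same level stripped of its dispersion term has a reaction energy in electronic energy between the separate, relaxed molecules of the two sides at B3LYP/def2-SVP//B3LYP-D3(BJ)/def2-SVP in the gas phase that comes to -34.5 kcal/mol. The third level has a reaction energy in electronic energy between the separate, relaxed molecules of the two sides at PBE0-D3(BJ)/def2-SVP//B3LYP-D3(BJ)/def2-SVP in the gas phase that comes to -53.4 kcal/mol. For the fourth, the computed value is a reaction energy in electronic energy between the separate, relaxed molecules of the two sides at ωB97X-D/6-311+G(d,p)//B3LYP-D3(BJ)/def2-SVP in the gas phase that comes to -46.4 kcal/mol.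

Now the shifts of the barrier, in the same order. As for the dispersion term, at B3LYP-D3(BJ)/def2-SVP, in electronic energy, the D3(BJ) dispersion term lowers the barrier, counted from the separated molecules, by 10.0 kcal/mol.

Set against B3LYP-D3(BJ)/def2-SVP, PBE0-D3(BJ)/def2-SVP//B3LYP-D3(BJ)/def2-SVP lowers the barrier, counted from the separated molecules, by 2.1 kcal/mol, both in electronic energy in the gas phase.

Set against B3LYP-D3(BJ)/def2-SVP, ωB97X-D/6-311+G(d,p)//B3LYP-D3(BJ)/def2-SVP raises the barrier, counted from the separated molecules, by 5.6 kcal/mol, both in electronic energy in the gas phase.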